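`CC[C@H:6]1[CH2:2][C:5](OC)=[N:3]1`

I look at C6 first. It carries one hydrogen and the group that changes from member to member, and it is bonded to C2 and N3. C2 is a plain methylene. C5 carries a methoxy group in every member. N3 is bonded only to C5 and C6.

I draw the ethyl member, `CC[C@H]1CC(OC)=N1`. It is a four-membered ring of three carbons and one nitrogen. That ring opens in the step: `CC[C@H:6]1[CH2:2][C:5](OC)=[N:3]1>>CC/[CH:6]=[N:3]/[C:5](OC)=[CH2:2]`.

One bond breaks, C2-C6, and no new bond forms between separate atoms. C2-C5 rises to a double bond. N3-C6 rises to a double bond. C5-N3 drops to a single bond. The open chain runs C2, C5, N3, C6, with the methoxy group still on C5 and the varied group still on C6. All seven members make this same change.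

What differs sits on C6 alone. C6 is one end of the bond that breaks, and it is also one end of N3-C6.

Now I sort the groups by the atom attached to C6. In the ethyl member and the (trimethylsilyl)methyl member, that atom is a methylene carbon. The ethyl member has a methyl group on that carbon. In `CO[C:5]1=[N:3][C@@H:6](C[Si](C)(C)C)[CH2:2]1`, silicon sits on that carbon, with three methyl groups on the silicon. In the dimethoxymethyl member, `CO[C:5]1=[N:3][C@@H:6](C(OC)OC)[CH2:2]1`, and in `CO[C:5]1=[N:3][C@H:6](C2OCCO2)[CH2:2]1`, the attached atom is a carbon with one hydrogen and two oxygens. The second of these ties its oxygens into a five-membered ring. The dimethylcarbamoyl member, `CO[C:5]1=[N:3][C@@H:6](C(=O)N(C)C)[CH2:2]1`, has a carbonyl carbon there, with the dimethylamino nitrogen on it. The 4-cyanophenyl member, `CO[C:5]1=[N:3][C@@H:6](c2ccc(C#N)cc2)[CH2:2]1`, has a benzene ring carbon there, with the cyano group at the opposite point of the ring. The bromo member, `CO[C:5]1=[N:3][C@H:6](Br)[CH2:2]1`, has bromine itself on C6. That makes five kinds of neighbour for C6 across seven members.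

I have three open questions. How far has the ring opened at the transition state? How high is each barrier? Which other quantity changes along with the barrier?

I take the transition state now. The charges are IAO charges and the bond orders are of Wiberg's kind, in the IAO basis, at B3LYP-D3(BJ)/def2-SVP. The transition state is central in all seven members. For C2-C6, the optimised structures have a C2-C6 distance of 2.18 Å at the transition state of the ethyl member, a C2-C6 distance of 2.15 Å at the transition state of the bromo member and a C2-C6 distance of 2.17 Å at the transition state of the 1,3-dioxolan-2-yl member.

Next I set the two sides of the step against each other, one group at a time. Unless something else is named, an energy here is an electronic energy at ωB97M-V/def2-TZVP on geometries from B3LYP-D3(BJ)/def2-SVP in the gas phase, and a barrier is counted from the reactant at its lowest located minimum.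

I start from the plain chain on C6, and the calculation gives a reaction energy for the ethyl member of 3.9 kcal/mol in electronic energy between the separate, relaxed molecules of the two sides at ωB97M-V/def2-TZVP//B3LYP-D3(BJ)/def2-SVP in the gas phase. With the carbonyl carbon on C6, I note a reaction energy for the dimethylcarbamoyl member of 8.3 kcal/mol in electronic energy between the separate, relaxed molecules of the two sides at ωB97M-V/def2-TZVP//B3LYP-D3(BJ)/def2-SVP in the gas phase. With two methoxy groups on the attached carbon, I get a reaction energy for the dimethoxymethyl member of 7.6 kcal/mol in electronic energy between the separate, relaxed molecules of the two sides at ωB97M-V/def2-TZVP//B3LYP-D3(BJ)/def2-SVP in the gas phase. With silicon on the methylene carbon, I note a reaction energy for the (trimethylsilyl)methyl member of 2.2 kcal/mol in electronic energy between the separate, relaxed molecules of the two sides at ωB97M-V/def2-TZVP//B3LYP-D3(BJ)/def2-SVP in the gas phase. The benzene ring on C6 comes with a reaction energy for the 4-cyanophenyl member of 2.0 kcal/mol in electronic energy between the separate, relaxed molecules of the two sides at ωB97M-V/def2-TZVP//B3LYP-D3(BJ)/def2-SVP in the gas phase. Bromine on C6 comes with a reaction energy for the bromo member of 5.5 kcal/mol in electronic energy between the separate, relaxed molecules of the two sides at ωB97M-V/def2-TZVP//B3LYP-D3(BJ)/def2-SVP in the gas phase. The five-membered ring of the remaining group comes with a reaction energy for the 1,3-dioxolan-2-yl member of 9.1 kcal/mol in electronic energy between the separate, relaxed molecules of the two sides at ωB97M-V/def2-TZVP//B3LYP-D3(BJ)/def2-SVP in the gas phase.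

With those seven values written down, I can draw a line through them. Across the series the barrier in electronic energy above the reactant at its lowest located minimum at ωB97M-V/def2-TZVP//B3LYP-D3(BJ)/def2-SVP in the gas phase goes up as the reaction energy in electronic energy between the separate, relaxed molecules of the two sides at ωB97M-V/def2-TZVP//B3LYP-D3(BJ)/def2-SVP in the gas phase goes up. In the calculation, a line through the 7 members gives the barrier in electronic energy above the reactant at its lowest located minimum at ωB97M-V/def2-TZVP//B3LYP-D3(BJ)/def2-SVP in the gas phase a slope of 1.1 kcal/mol per kcal/mol against the reaction energy in electronic energy between the separate, relaxed molecules of the two sides at ωB97M-V/def2-TZVP//B3LYP-D3(BJ)/def2-SVP in the gas phase, with r squared 0.91 and a scatter of 1.0 kcal/mol.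

Can a line predict a member it has never seen? I pull one member out to test this, `COC1=N[C@H](C2OCCO2)C1`. As computed, a line against the reaction energy in electronic energy between the separate, relaxed molecules of the two sides at ωB97M-V/def2-TZVP//B3LYP-D3(BJ)/def2-SVP in the gas phase that was fitted without the 1,3-dioxolan-2-yl member puts the barrier in electronic energy above the reactant at its lowest located minimum at ωB97M-V/def2-TZVP//B3LYP-D3(BJ)/def2-SVP in the gas phase of that member at 43.4 kcal/mol, which came out 2.0 kcal/mol too high.

Now I want all seven barriers side by side. In these computed structures, in rising order of the barrier in electronic energy above the reactant at its lowest located minimum at ωB97M-V/def2-TZVP//B3LYP-D3(BJ)/def2-SVP in the gas phase: the (trimethylsilyl)methyl member, 34.4 kcal/mol, and the 4-cyanophenyl member, 34.8 kcal/mol, about the same; the bromo member, 37.4 kcal/mol, and the ethyl member, 38.0 kcal/mol, about the same; the 1,3-dioxolan-2-yl member, 41.4 kcal/mol, and the dimethoxymethyl member, 41.6 kcal/mol, about the same; the dimethylcarbamoyl member, 42.8 kcal/mol. The spread across the group comes to a range of 8.4 kcal/mol between the lowest and the highest value of the barrier in electronic energy above the reactant at its lowest located minimum at ωB97M-V/def2-TZVP//B3LYP-D3(BJ)/def2-SVP in the gas phase in the series.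

Now the charge on C6 at the transition state, for each group. In the calculation, in rising order of the charge on C6 at the transition state: the bromo member, -0.02 e; the dimethylcarbamoyl member, 0.01 e; the 1,3-dioxolan-2-yl member, 0.04 e, and the dimethoxymethyl member, 0.04 e, and the 4-cyanophenyl member, 0.05 e, about the same; the (trimethylsilyl)methyl member, 0.08 e, and the ethyl member, 0.08 e, about the same.

Does the charge on C6 at the transition state go along with the barrier here?

Among the seven members, in eleven of the fifteen pairs that differ in both, the lower barrier in electronic energy above the reactant at its lowest located minimum at ωB97M-V/def2-TZVP//B3LYP-D3(BJ)/def2-SVP in the gas phase goes with the more positive charge on C6 at the transition state, in the other four with the more negative: the two do not go one way together; in three further pairs the barrier differs though that charge does not.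

I turn back to the two sides of the step.

Does the reaction energy go along with the barrier here?

Among the seven members, in every pair that differs in both, the lower barrier in electronic energy above the reactant at its lowest located minimum at ωB97M-V/def2-TZVP//B3LYP-D3(BJ)/def2-SVP in the gas phase goes with the lower reaction energy between the separate, relaxed molecules of the two sides; in two further pairs the barrier differs though the reaction energy does not.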